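Which bonds have to be made and broken, by atom label, in `C/[C:3](C1CC1)=[S+:8]\[O-:9].C[C:2]#[C:7]Br>>C[C@@:3]1(C2CC2)[S:8][O:9][C:7](Br)=[C:2]1C`?

The step drawn here, read from left to right, is a 1,3-dipolar cycloaddition of a sulfine (a thiocarbonyl oxide) to an alkyne.

Two bonds form: C3-C2 and O9-C7. None breaks outright. C3-S8, drawn as a double bond in the sulfine, drops to a single bond. C2-C7, drawn as a triple bond in the alkyne, drops to a double bond. S8-O9 is drawn as a single bond on both sides of the arrow.

What does the sulfine bring to the step? In `C/[C:3](=[S+:8]\[O-:9])C1CC1` the three-atom unit runs C3, S8, O9. C3 carries a methyl group and a cyclopropyl ring. S8 carries the formal positive charge and O9 the formal negative charge, and O9 is bonded to S8 alone.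

What does the alkyne bring? In `C[C:2]#[C:7]Br` the triple bond joins C2 and C7. C2 carries a methyl group and C7 carries a bromine atom, so neither alkyne carbon bears a hydrogen.

Which atom meets which? As drawn, C3 bonds to the methyl-bearing C2, and O9 bonds to the bromine-bearing C7.

What is new in the product? `C[C:2]1=[C:7](Br)[O:9][S:8][C@@:3]1(C)C1CC1` holds a five-membered ring made of C3, S8, O9, C7 and C2. C3 now bears four different neighbours, the methyl group, the cyclopropyl ring, S8 and C2, and is drawn as a stereocentre of one configuration. The ring's double bond lies between C2 and C7, and C7 bears the bromine atom and O9. S8 and O9 carry no formal charge.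

Geometries from B3LYP-D3(BJ)/def2-SVP; on them electronic energies in the gas phase, barriers from the separated molecules. From M06-2X/def2-TZVP to ωB97M-V/def2-TZVP this step's barrier goes from 27.0 kcal/mol to 26.2 kcal/mol: by -0.8 kcal/mol. Among the 511 steps of its class computed alike the median move is -0.5 kcal/mol; between -1.1 kcal/mol and +0.2 kcal/mol lie eight of ten: this step lies inside that span. Between M06-2X/def2-TZVP and ωB97M-V/def2-TZVP the class's median move is small, -0.5 kcal/mol: on a next step of this class computed alike it is the allowance that counts: 0.7 kcal/mol around the barrier at M06-2X/def2-TZVP with the median added, as in eight of ten or more of these steps. Held against this step: the sum, 26.5 kcal/mol, lies 0.3 kcal/mol from the barrier at ωB97M-V/def2-TZVP, 26.2 kcal/mol: inside the allowance.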